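Look at the two molecules as drawn, `C/[CH:3]=[CH:7]/[CH:6]=[CH:2]/C#N` and `N#C[C:1]#[C:4]C#N`. What sits on the reacting atoms? C3 bears a methyl group and C2 a cyano group, and between them lie C7 and C6. C1 and C4 are joined by a triple bond, and each of them carries a cyano group. Which bonds must be made to reach `C[C@@H:3]1[CH:7]=[CH:6][C@H:2](C#N)[C:4](C#N)=[C:1]1C#N`? C3-C1 forms and C2-C4 forms, so a six-membered ring closes. Inside it, C7-C6 rises to a double bond, while C3-C7 drops to a single bond, C6-C2 drops to a single bond and C1-C4 drops to a double bond. At the transition state the reacting atoms form a ring of six atoms.

What would you expect before seeing any number? The forecaster reasoned that the two cyano groups on the alkyne should make it a strong acceptor that wants a donating partner. It thought that the methyl group on C3 would push electron density in, while the cyano group on C2 would pull it out, and that the two effects should roughly cancel. The forecaster expected further costs from turning the four-carbon chain into the shape needed for ring closure and from the substituents on both of its ends. For the reaction energy, the forecaster argued that an alkyne partner should release more than an alkene would. It expected some of this to be offset because the cyano group on C2 would lose its conjugation.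

Now you need an energy, and a convention comes with it: unless something else is named, an energy here is an electronic energy at ωB97M-V/def2-TZVP on geometries from B3LYP-D3(BJ)/def2-SVP in the gas phase, and a barrier is counted from the separated molecules. For the climb to the saddle point the calculation finds a barrier of 19.9 kcal/mol in electronic energy above the separated molecules at ωB97M-V/def2-TZVP//B3LYP-D3(BJ)/def2-SVP in the gas phase. On that height, the blind forecast of 21.0 kcal/mol for the barrier in electronic energy above the separated molecules at ωB97M-V/def2-TZVP//B3LYP-D3(BJ)/def2-SVP in the gas phase lies 1.1 kcal/mol over the calculated value and counts as a hit. Beyond the saddle point lies the product, with a reaction energy of -60.0 kcal/mol in electronic energy between the separate, relaxed molecules of the two sides at ωB97M-V/def2-TZVP//B3LYP-D3(BJ)/def2-SVP in the gas phase. The blind forecast of -52.0 kcal/mol for the reaction energy in electronic energy between the separate, relaxed molecules of the two sides at ωB97M-V/def2-TZVP//B3LYP-D3(BJ)/def2-SVP in the gas phase lies 8.0 kcal/mol over the calculated value.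

Is that the only barrier you can quote for this saddle point? There are others, and the kind of energy comes first. Zero-point energy is the vibrational energy that a molecule keeps even in its lowest vibrational state. With it included you get a barrier of 20.7 kcal/mol in electronic energy with zero-point energy above the separated molecules at ωB97M-V/def2-TZVP//B3LYP-D3(BJ)/def2-SVP in the gas phase. The enthalpy version is a barrier of 20.0 kcal/mol in enthalpy above the separated molecules at ωB97M-V/def2-TZVP//B3LYP-D3(BJ)/def2-SVP in the gas phase. What about free energy? Here going from electronic energy to free energy (harmonic, 1 atm) at B3LYP-D3(BJ)/def2-SVP in the gas phase raises the barrier, counted from the separated molecules, by 12.1 kcal/mol, and the result is a barrier of 32.0 kcal/mol in free energy (harmonic, 1 atm) above the separated molecules at ωB97M-V/def2-TZVP//B3LYP-D3(BJ)/def2-SVP in the gas phase. Treating the low modes after Grimme leads to a barrier of 32.5 kcal/mol in free energy (low modes after Grimme, 1 atm) above the separated molecules at ωB97M-V/def2-TZVP//B3LYP-D3(BJ)/def2-SVP in the gas phase. Changing the standard state as well leaves you with a barrier of 30.6 kcal/mol in free energy (low modes after Grimme, 1 M) above the separated molecules at ωB97M-V/def2-TZVP//B3LYP-D3(BJ)/def2-SVP in the gas phase.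

And what if the geometries stay fixed while the level changes? Then keeping the structures of the saddle point and of the minima on both sides as B3LYP-D3(BJ)/def2-SVP gave them, the barrier in electronic energy above the separated molecules in the gas phase is 15.1 kcal/mol at B3LYP-D3(BJ)/def2-SVP, 17.4 kcal/mol at B3LYP-D3(BJ)/def2-TZVP, 15.2 kcal/mol at PBE0-D3(BJ)/def2-TZVP, 21.8 kcal/mol at ωB97X-D/def2-TZVP and 19.9 kcal/mol at ωB97M-V/def2-TZVP. Against the geometry's own level, in electronic energy in the gas phase, the change from B3LYP-D3(BJ)/def2-SVP to B3LYP-D3(BJ)/def2-TZVP//B3LYP-D3(BJ)/def2-SVP raises the barrier, counted from the separated molecules, by 2.2 kcal/mol. For the next functional, in electronic energy in the gas phase, the change from B3LYP-D3(BJ)/def2-SVP to PBE0-D3(BJ)/def2-TZVP//B3LYP-D3(BJ)/def2-SVP moves the barrier, counted from the separated molecules, by 0.0 kcal/mol, which counts as about the same. Finally, in electronic energy in the gas phase, the change from B3LYP-D3(BJ)/def2-SVP to ωB97X-D/def2-TZVP//B3LYP-D3(BJ)/def2-SVP raises the barrier, counted from the separated molecules, by 6.7 kcal/mol.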